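Which groups sit on or next to the reacting atoms of `C[C:3](/[CH:9]=[C:5](/C(=O)C(F)(F)F)[CH:4]=[CH2:7])=[C:8]=O>>C[C:3]1=[CH:9][C:5](C(=O)C(F)(F)F)=[CH:4][CH2:7][C:8]1=O`?

As drawn, from left to right, this step is a six-electron ring closure of a dienylketene to a cyclohexa-2,4-dienone.

On the left, C8 is the ketene carbon, double-bonded to its oxygen and to C3, and C3 carries a methyl group. The other end of the chain is C7, a methylene end double-bonded to C4. C4 and C9 each carry one hydrogen. Between them stands C5, which bears the trifluoroacetyl group.

Which bonds change between these atoms? C8-C7 forms, and this new bond joins the two ends of the chain, so a six-membered ring closes from C3, C9, C5, C4, C7 and C8. C8-C3 drops to a single bond, and C4-C7 drops to a single bond. C9-C5 also drops to a single bond. C3-C9 rises to a double bond, and C5-C4 rises to a double bond.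

What stands at the new bond on the right? The ring of the cyclic dienone holds C8 as a ketone carbon between C3 and C7, and C7 as a methylene group between C8 and C4.

Nothing was optimised in a solvent model: the gas-phase geometries are kept, and the energy in such a model is computed on them as they are; a barrier is counted from the minimum at the reactant end of the path; one level serves throughout, B3LYP-D3(BJ)/def2-SVP, and the energies are electronic.

This step has a barrier of 4.7 kcal/mol in the gas phase and one of 4.6 kcal/mol in a conductor-like polarizable continuum model of toluene; that makes a shift of -0.1 kcal/mol.

In the class as counted, 67 steps, the shift of the barrier has -0.2 kcal/mol as its median and -0.3 kcal/mol to -0.1 kcal/mol as the span of eight in ten; this step, itself counted, lies at the upper edge of that span.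

When a further step of the class is taken up, its barrier in the gas phase less 0.2 kcal/mol stands for the one in the conductor-like model of toluene, plus or minus 0.1 kcal/mol (so far does the span reach from its median); the margin takes up the spread of the shift: how near a continuum model comes to a real solvent is another matter.

Taking this step as the case, 4.7 kcal/mol less 0.2 kcal/mol is 4.5 kcal/mol, and the calculation in the conductor-like model of toluene has 4.6 kcal/mol, so that 0.1 kcal/mol lies between the two, inside the margin; with nothing taken off the gap would be the same, 0.1 kcal/mol.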